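Which bonds have to be made and broken in `FC(F)(F)[C:2]#[N+:6][O-:1].CO[C@@H](C)[CH:4]=[O:9]>>CO[C@@H](C)[C@H:4]1[O:1][N:6]=[C:2](C(F)(F)F)[O:9]1`? As drawn, from left to right, this step is a 1,3-dipolar cycloaddition of a nitrile oxide to a carbonyl group.

Take the two molecules in turn. On the left stands trifluoroacetonitrile oxide. Its chain runs from the trifluoromethyl group through C2 to N6 and on to O1. C2 is joined to N6 by a triple bond, N6 carries a formal plus charge, and O1 carries a formal minus charge. What does the second molecule bring? It is an aldehyde with three carbons in its main chain. C4 is the aldehyde carbon: it bears one hydrogen and a double bond to O9. Next to C4 stands a stereocentre that carries a methoxy group, a methyl group and a hydrogen.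

Now the bonds. Two bonds form, C2-O9 and O1-C4: you join the carbon of the nitrile oxide to the carbonyl oxygen, and the oxygen of the nitrile oxide to the carbonyl carbon. And what gives way? In the drawing, no atom leaves and no bond breaks outright. C2-N6 drops to a double bond. O9-C4 drops to a single bond. O1-N6 is drawn as a single bond on both sides of the arrow. The formal charges on N6 and O1 are absent from the product.

What is new in the product? A five-membered ring of C4, O1, N6, C2 and O9, closed by the two new bonds. In that ring C2 bears the trifluoromethyl group, and C4 keeps its hydrogen and its side chain. C4 is a stereocentre in the product, drawn with one defined configuration, and the methoxy-bearing carbon beside it is the second stereocentre.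

B3LYP-D3(BJ)/def2-SVP for energies, geometries and harmonic frequencies alike, ideal gases at 298.15 K and 1 atm each; in this class two molecules meet at the saddle point, and barriers count from the separated molecules. Added here are the changes in zero-point energy and thermal enthalpy and the entropy term, which is minus the temperature times the change in entropy. A correction of +13.6 kcal/mol leads from 11.2 kcal/mol in electronic energy to 24.8 kcal/mol in free energy. By itself the entropy term is +13.3 kcal/mol: two molecules that moved freely are one unit at the saddle point, and that motion is now vibration. 47 reactions of the class are counted: their median correction is +13.7 kcal/mol, and four of five run from +12.7 kcal/mol to +14.8 kcal/mol; here it lies inside that range. Among these reactions a correction of +13.7 kcal/mol brought the electronic barrier to the one in free energy, within a margin of 1.1 kcal/mol, in at least four cases in five. This reaction's own sum, 24.9 kcal/mol, misses the computed 24.8 kcal/mol by 0.1 kcal/mol: inside the margin.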